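`[BH3-:5][NH3+:6].Brc1ccc([C:2](C2CC2)=[O:3])cc1`

One group, and only one, separates these two reactions, and it stands on C2, the carbonyl carbon of the ketone. The 4-bromophenyl member is the ketone `[O:3]=[C:2](c1ccc(Br)cc1)C1CC1`, and the 1,3-dioxolan-2-yl member is the ketone `[O:3]=[C:2](C1CC1)C1OCCO1`. Both keep the cyclopropyl group. In one, C2 is bonded to a carbon of a benzene ring that carries bromine at the opposite corner. In the other, C2 is bonded to a ring carbon that carries two oxygens.

Now read the step as drawn for the 4-bromophenyl member: `[BH3-:5][NH3+:6].Brc1ccc([C:2](C2CC2)=[O:3])cc1>>[BH2:5][NH2:6].Brc1ccc([C@@H:2](C2CC2)[OH:3])cc1`. For the 1,3-dioxolan-2-yl member it is `[BH3-:5][NH3+:6].C1COC([C:2](C2CC2)=[O:3])O1>>[BH2:5][NH2:6].C1COC([C@@H:2](C2CC2)[OH:3])O1`. Follow the labels on the partner, `[BH3-:5][NH3+:6]`, and you will see two hydrogens change owner. H5 leaves B5 for C2, and H6 leaves N6 for O3. So two bonds form and two break in one step, and C2-O3 drops to a single bond.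

Where does the change sit, then? On C2 itself, the very atom that gains H5. That leaves you some open questions. What does the swap do to the barrier? What do the two transition states look like, bond by bond? And where does each step end?

Start with the barrier. Barriers are counted from the separated molecules; unless something else is named they are given in electronic energy, in the gas phase, at ωB97M-V/def2-TZVP//B3LYP-D3(BJ)/def2-SVP. In the calculation, from the 1,3-dioxolan-2-yl member to the 4-bromophenyl member the barrier in electronic energy above the separated molecules at ωB97M-V/def2-TZVP//B3LYP-D3(BJ)/def2-SVP in the gas phase goes up by 5.1 kcal/mol, from 3.2 kcal/mol to 8.3 kcal/mol.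

Now go inside each transition state. By bond order is meant the Wiberg bond order in the IAO basis, by charge the IAO charge, at B3LYP-D3(BJ)/def2-SVP. The group stands on C2. The next bond to ask about is therefore H5-C2, along with B5-H5, the bond that H5 is leaving. How do these two compare within each member? B5-H5 and H5-C2 are about equally far along at the transition state of the 4-bromophenyl member, and at the transition state of the 1,3-dioxolan-2-yl member, B5-H5 and H5-C2 are about equally far along.

Move to the other hydrogen, the one heading for O3. What do you find there? At the transition state of the 4-bromophenyl member, H6-O3 and H6-N6 are about equally far along, and H6-O3 and H6-N6 are about equally far along at the transition state of the 1,3-dioxolan-2-yl member.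

And the two breaking bonds, set against each other? At the transition state of the 4-bromophenyl member, H6-N6 is less advanced than B5-H5.

Now put the two members next to each other, bond by bond and atom by atom. The two members are about the same in the share of its change in bond order that H6-O3 has made, the share of its change in bond order that H5-C2 has made, the share of its change in bond order that H6-N6 has made, the share of its change in bond order that B5-H5 has made, the charge on H6, the charge on N6, the charge on B5, the charge on H5, the charge on C2 and the charge on O3, all at the transition state.

Where does each step end? The ketones become the alcohols `O[C@@H](c1ccc(Br)cc1)C1CC1` and `O[C@H](C1CC1)C1OCCO1`. The 4-bromophenyl member has a reaction energy of -16.4 kcal/mol in electronic energy between the separate, relaxed molecules of the two sides at ωB97M-V/def2-TZVP//B3LYP-D3(BJ)/def2-SVP in the gas phase for the 4-bromophenyl member. The 1,3-dioxolan-2-yl member shows a reaction energy of -22.8 kcal/mol in electronic energy between the separate, relaxed molecules of the two sides at ωB97M-V/def2-TZVP//B3LYP-D3(BJ)/def2-SVP in the gas phase for the 1,3-dioxolan-2-yl member. Comparing the two ends, the calculation has it that the reaction energy in electronic energy between the separate, relaxed molecules of the two sides at ωB97M-V/def2-TZVP//B3LYP-D3(BJ)/def2-SVP in the gas phase for the 4-bromophenyl member, -16.4 kcal/mol, is higher than that for the 1,3-dioxolan-2-yl member, -22.8 kcal/mol.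

One last question for you: how far does the effect on the barrier hang on the level of theory? The barrier in electronic energy above the separated molecules at B3LYP-D3(BJ)/def2-SVP in the gas phase for the 4-bromophenyl member, 3.3 kcal/mol, is higher than that for the 1,3-dioxolan-2-yl member, -3.6 kcal/mol.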